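In `Cl[C:5]1=[CH:1][CH:8]=[CH:9][CH2:10][CH2:4]1.N#C/[CH:3]=[CH:2]/C#N>>Cl[c:5]1[cH:1][cH:8][cH:9][cH:10][cH:4]1.N#C[CH2:3][CH2:2]C#N`, the chlorine atom stands on C5, the ring carbon bonded to the reacting carbon C4, and each alkene carbon, C3 and C2, bears one cyano group and one hydrogen. As drawn, from left to right, this step is a transfer of two hydrogens from a dihydroarene to an alkene, drawn as one step. The dihydroarene `Cl[C:5]1=[CH:1][CH:8]=[CH:9][CH2:10][CH2:4]1` is a six-membered carbon ring with two double bonds, C5-C1 and C8-C9, joined through the single bond C1-C8. Its two saturated ring carbons, C10 and C4, are neighbours. Each bears two hydrogens, of which one moves in the step: H10 on C10 and H4 on C4. C10 is bonded to C9, one end of the diene unit, and C4 is bonded to C5, the other end, which holds the chlorine. C1, C8 and C9 bear one hydrogen each. The alkene `N#C/[CH:3]=[CH:2]/C#N` has one carbon-carbon double bond, C3-C2, with its two cyano groups trans across it as drawn. Two bonds to hydrogen break, H10-C10 and C4-H4, and two form, H10-C3 and H4-C2: H10 passes from C10 to C3, and H4 from C4 to C2. In the alkene, C3-C2 drops to a single bond. In the ring, C10-C4, C10-C9, C4-C5 and C1-C8 gain double-bond character, while the drawn double bonds C5-C1 and C8-C9 become bonds of the new benzene ring. The bond to chlorine and the cyano groups stay as drawn. The products are `Cl[c:5]1[cH:1][cH:8][cH:9][cH:10][cH:4]1`, with its new benzene ring, in which C10 and C4 bear one hydrogen each, and `N#C[CH2:3][CH2:2]C#N`, in which the saturated carbons C3 and C2 each bear a cyano group and two hydrogens. On geometries from B3LYP-D3(BJ)/def2-SVP throughout: electronic energies in the gas phase, with barriers from the separated molecules. Between B3LYP-D3(BJ)/def2-SVP and B3LYP-D3(BJ)/def2-TZVP this step's barrier moves by +3.7 kcal/mol: from 19.7 kcal/mol to 23.4 kcal/mol. The class's own record, 33 steps computed alike: a median move of +4.1 kcal/mol, eight of ten from +3.4 kcal/mol to +4.9 kcal/mol: this step lies inside that span. A next step of this class computed alike: its barrier at B3LYP-D3(BJ)/def2-SVP plus the class's median, give or take 0.8 kcal/mol, is what to expect at B3LYP-D3(BJ)/def2-TZVP: it held in eight of ten or more of these steps. For this step the sum is 23.8 kcal/mol and the barrier at B3LYP-D3(BJ)/def2-TZVP 23.4 kcal/mol: 0.4 kcal/mol apart, within the allowance; with nothing added the two barriers lie 3.7 kcal/mol apart; this step is itself among the 33 steps counted. On the same geometries the more reliable ωB97M-V/def2-TZVP gives this step a barrier of 30.6 kcal/mol.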